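The bonds to make and break, by their atom labels, come straight from this drawing: `FC(F)(F)[C:5]#[N+:9][S-:4].C1C[C:2](=[O:8])C1>>FC(F)(F)[C:5]1=[N:9][S:4][C:2]2(CCC2)[O:8]1`. The step drawn here, read from left to right, is a 1,3-dipolar cycloaddition of a nitrile sulfide to a carbonyl group. One molecule is a nitrile sulfide, a chain of C5, N9 and S4, with a trifluoromethyl group on C5, a formal plus charge on N9 and a formal minus charge on S4. C5-N9 is drawn as a triple bond. The other molecule is cyclobutanone, a four-membered carbon ring in which C2 is the carbonyl carbon, double-bonded to O8 and flanked by two ring methylene groups. Two bonds form: C5-O8 joins the nitrile carbon to the carbonyl oxygen, and S4-C2 joins the sulfur to the carbonyl carbon. O8-C2 drops to a single bond. C5-N9 is a double bond in the product, which carries no formal charges. The new ring has five atoms, in the sequence C5, N9, S4, C2, O8, and C2 is the spiro centre shared with the four-membered ring. Every barrier is taken from the separated molecules; one level serves throughout, B3LYP-D3(BJ)/def2-SVP, and the energies are electronic; every structure stays as optimised in the gas phase; a solvent model changes the energy alone. This step has a barrier of 4.7 kcal/mol in the gas phase and one of 6.2 kcal/mol in a conductor-like polarizable continuum model of toluene: a change of +1.5 kcal/mol. Looking at all 52 counted steps of this class, the median shift of the barrier is +1.9 kcal/mol; eight of ten lie between +1.2 kcal/mol and +2.7 kcal/mol; this step is one of the counted; it lies within that span. Should a further step of the class come up, the barrier in the conductor-like model of toluene is estimated as the one in the gas phase plus 1.9 kcal/mol; that estimate has a margin of 0.8 kcal/mol, the span's greatest distance from the median; that margin is on the change of medium alone. This step's barrier by the rule is 4.7 kcal/mol plus 1.9 kcal/mol, which is 6.6 kcal/mol, and the calculation in the conductor-like model of toluene has 6.2 kcal/mol; the gap, 0.4 kcal/mol, lies inside the margin; the barrier in the gas phase, left as it is, lies 1.5 kcal/mol from the value computed in the conductor-like model of toluene.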